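`C[n:4]1[n:1][n:5][c:2](C(F)(F)F)[n:7]1`

Note to self, start with the substituents: a methyl group stands on N4 and a trifluoromethyl group on C2, and these are the only two groups on the ring. The starting molecule is `Cn1nnc(C(F)(F)F)n1`, with labels `C[n:4]1[n:1][n:5][c:2](C(F)(F)F)[n:7]1`. Its ring has five atoms, four nitrogens and one carbon, and carries no hydrogen. Going round the labelled ring: N4, N1, N5, C2, N7, and back to N4. N7 bears no group and lies between the two substituted atoms, so each group is attached to a direct neighbour of N7. N1 and N5 bear no group either, and they make up the stretch of ring that links N4 to C2.

The whole reaction as drawn is `C[n:4]1[n:1][n:5][c:2](C(F)(F)F)[n:7]1>>C[N-:4][N+:7]#[C:2]C(F)(F)F.[N:1]#[N:5]`. In it C2-N5 breaks and N4-N1 breaks. Those are two ring bonds, and cutting them takes N1 and N5 out of the ring as one unit. That unit leaves as a nitrogen molecule, `[N:1]#[N:5]`, with N1 and N5 joined by a triple bond. One molecule goes in and two come out, and neither product has a ring.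

The three remaining ring atoms stay connected as an open chain: `C[N-][N+]#CC(F)(F)F`, labelled `C[N-:4][N+:7]#[C:2]C(F)(F)F`. In that chain C2-N7 is drawn as a triple bond, N7 carries a formal positive charge and N4 a formal negative charge, and the molecule is neutral overall. The methyl group is still on N4 and the trifluoromethyl group is still on C2, so the two groups end up at opposite ends of the chain: methyl, N4, N7, C2, trifluoromethyl. N4 now has two neighbours, the methyl carbon and N7. C2 also has two, N7 and the trifluoromethyl carbon.

For this reaction's class there is a card, counted over 39 reactions that we computed ourselves; as drawn, each is a loss of dinitrogen from a 2,5-disubstituted tetrazole to a nitrile imine, and each has a path that joins its two ends; all of them have an acceptor group, an alkyl group or a substituted alkyl group as their varied group. A barrier counts from the minimum at the reactant end of the path; all energies are electronic, at ωB97M-V/def2-TZVP//B3LYP-D3(BJ)/def2-SVP in the gas phase. From 45.7 kcal/mol to 52.9 kcal/mol run the middle eight tenths of the card's barriers; the median of all is 51.5 kcal/mol. With each member left out in turn, the median of the others misses its barrier by 2.3 kcal/mol on the mean and comes within two kcal/mol for 79% of them. Made without this reaction, the estimate is 51.4 kcal/mol. Its calculated barrier is 52.6 kcal/mol. Among the card's barriers this one lies inside the span that holds eight of ten. The estimate missed by 1.2 kcal/mol, too low; that is smaller than the card's mean error of 2.3 kcal/mol. At the saddle point, C2-N5: between 1.78 Å and 1.83 Å in eight of ten of the card's reactions, 1.81 Å by the card's estimate, 1.79 Å in the calculation; N4-N1: between 2.13 Å and 2.26 Å in eight of ten of the card's reactions, 2.16 Å by the card's estimate, 2.28 Å in the calculation. Judged by how far the bond changes have come, the transition state is late.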